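Bonds to account for in `C1(=O)c2c(cc(C(C)=O)o2)C(C=C1N([C:9]([O:2][C:7](C)([CH3:1])C)=[O:6])C1CC1)=O>>[OH:6][C:9](=[O:2])N(C1CC1)C1C(=O)c2c(cc(o2)C(C)=O)C(=O)C=1.[C:7](C)(C)=[CH2:1]`: O6-H1 forms, O2-C7 breaks, C1-H1 breaks. That makes one bond made and two lost. The reaction is a loss of isobutene from a tert-butyl carbamate. The drawing also changes three other bonds: C9-O6 turns into a single bond, C9-O2 becomes a double bond, and C7-C1 turns into a double bond.

Now the surroundings of the reacting atoms. H1 sits on C1, a methyl carbon of the tert-butyl group, and C7 carries two other methyl groups. O2 links C7 to C9. C9 is bonded to O6, to O2 and to a nitrogen. That nitrogen also bears a cyclopropyl ring and a carbon of a six-membered ring with two carbonyl groups, and this ring is fused to a furan that carries an acetyl group.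

Open questions for the saddle point: how long is O2-C7 there? Does H1 sit closer to C1 or to O6? What are the bond orders of the six changing bonds? What is the barrier, and where does the step finish?

For comparison, the computation shows O2-C7 measuring 1.47 Å at the reactant end of the path and a C1-H1 distance of 1.09 Å at the start of the path. The saddle point shows lengths of 1.42 Å for O6-H1 and 2.20 Å for O2-C7 and 1.25 Å for C1-H1. For the new bond, the optimised product has O6-H1 measuring 0.98 Å at the end of the path.

Then the bond orders. One note on terms: Wiberg bond orders stem from GFN2-xTB. The three bonds drawn as forming or breaking come in with O6-H1 with a bond order of 0.27 in the transition structure, O2-C7 with a bond order of 0.19 and C1-H1 with a bond order of 0.55. For the other three bonds, the computed values are C9-O6 with a bond order of 1.38, C9-O2 with a bond order of 1.46 and C7-C1 with a bond order of 1.35.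

Now the energies. For these notes, the scale is gas-phase electronic energy, from the starting minimum. Both energies and geometries were taken from the neural network potential OrbMol v2. The potential imitates ωB97M-V with def2-TZVPD. A small network taught on related steps at the potential's target DFT level corrected the electronic energies. The calculation puts this step at a 40.8 kcal/mol barrier. For the step as a whole, there is an energy change of 10.8 kcal/mol, from one end of the path to the other, with the products together as one complex. One initial conformer stands behind the barrier. Zero-point energy is missing from the electronic energies, while a hydrogen moves in this step.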